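Five reacting atoms form the ring in which the bonds change in `C/[N:7]=[N+:8](\C)[N-:6]C.C/[CH:5]=[CH:2]\C>>C[N:7]1[N:8](C)[N:6](C)[C@@H:2](C)[C@H:5]1C`: N7, N8 and N6 come from the one partner, C5 and C2 from the other. As drawn, from left to right, this step is a 1,3-dipolar cycloaddition of an azimine to an alkene.

The chain of three nitrogens runs from N7 through N8 to N6, and each of the three carries a methyl group. As drawn, N7 is doubly bonded to N8, N8 bears the positive charge and N6 the negative one. The alkene partner has a double bond between C5 and C2, and each of these two carbons carries a methyl group. The shape of the transition state is exo.

Reading across the arrow, two bonds form: N7-C5 closes one end of the ring and N6-C2 closes the other. The drawn product is a ring of five atoms, with N7, N8 and N6 in a row and C5 and C2 joining its two ends. N7-N8 drops to a single bond, and C5-C2 drops to a single bond. The formal charges on N8 and N6 are gone in the product as drawn.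

Two conventions come in here. What follows is electronic energy at B3LYP-D3(BJ)/def2-SVP in the gas phase wherever nothing else is named, with each barrier counted from the complex of the two partners. Likewise, bond orders are Wiberg bond orders in the IAO basis. The pairs of atoms to watch are N7 with C5 and N6 with C2. At 2% of the stretch of the path in which the bonds change the electronic energy at B3LYP-D3(BJ)/def2-SVP in the gas phase is 4.8 kcal/mol above the complex of the two partners, with N7-C5 at 2.67 Å (bond order 0.05), N6-C2 at 2.67 Å (0.05).

Where on the way from the two partners to the ring does the transition state lie? The transition state comes at 49% of the stretch of the path in which the bonds change.

How high does the climb to that point reach? The climb comes out as a 12.2 kcal/mol barrier in electronic energy above the complex of the two partners at B3LYP-D3(BJ)/def2-SVP in the gas phase. Beside that figure stands a 15.1 kcal/mol barrier in electronic energy above the complex of the two partners at ωB97M-V/def2-TZVP//B3LYP-D3(BJ)/def2-SVP in the gas phase.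

How much of their change in bond order have N7-C5 and N6-C2 made by then? The two forming bonds have made 37% of their change in bond order at the transition state, on average: by that measure (under 40% early, over 60% late) it is early; where it lies on the way, in per cent of the stretch, is another measure.

Now the order of events at the two new bonds. Do N7-C5 and N6-C2 change one after the other, or do they move as a pair? Along the path N7-C5 and N6-C2 change together.

Does one of them stand in front at the transition state? N7-C5 and N6-C2 are about equally far along at the transition state.

At what point of the stretch does each reach the middle of its change? N7-C5 reaches half of its change at 58% of the stretch of the path in which the bonds change, and N6-C2 reaches half of its change at 58% of that stretch. Along the path the bonds change in one stage.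

The atoms to look at again are N7 with C5 and N6 with C2. At 98% of the stretch of the path in which the bonds change the electronic energy at B3LYP-D3(BJ)/def2-SVP in the gas phase is 21.7 kcal/mol below the complex of the two partners, with N7-C5 at 1.58 Å (bond order 0.92), N6-C2 at 1.58 Å (0.92). At 98% of that stretch the path is not yet at its end: the energy there lies 8.7 kcal/mol above the minimum at the product end of the path. The step has a reaction energy in electronic energy between the minima at the two ends of the path at B3LYP-D3(BJ)/def2-SVP in the gas phase that comes to -30.4 kcal/mol.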